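Which bonds have to be made and broken in `Clc1ccc([N:6]=[N+:9]=[N-:1])cc1.C[C:2]#[C:5]Br>>C[c:2]1[n:1][n:9][n:6](-c2ccc(Cl)cc2)[c:5]1Br`?

The step drawn here, read from left to right, is a 1,3-dipolar cycloaddition of an azide to an alkyne. Two bonds are made, N6-C5 and N1-C2, and none of the bonds drawn on the left is severed outright. N6-N9, N9-N1 and C5-C2 all remain, each as a bond of the new ring.

What does the azide bring to these bonds? It is a chain of three nitrogen atoms on a benzene ring, with a chlorine atom para to the chain. N6 is the nitrogen bonded to the benzene ring. N9 is the central nitrogen, with a formal positive charge, and N1 is the terminal nitrogen, with a formal negative charge. N6-N9 and N9-N1 are both drawn as double bonds.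

What does the alkyne bring? It is a propyne with a bromine atom on its terminal carbon. C5-C2 is drawn as a triple bond. C2 carries the methyl group and C5 carries the bromine atom, so each alkyne carbon has one substituent and neither has a hydrogen.

Which end meets which? N6, with its aryl group, bonds to C5, with its bromine atom. N1, the bare end of the chain, bonds to C2, with its methyl group.

What is new in the product? A triazole ring of five atoms has closed, and the formal charges drawn on the azide are gone. N6 bears the aryl group, C5 the bromine atom and C2 the methyl group.

Electronic energies in the gas phase, barriers from the separated molecules; both levels on geometries from B3LYP-D3(BJ)/def2-SVP. From B3LYP-D3(BJ)/def2-SVP to ωB97M-V/def2-TZVP this step's barrier goes from 15.3 kcal/mol to 21.2 kcal/mol: by +5.9 kcal/mol. Its class, 125 steps computed alike, has a median of +5.8 kcal/mol for that change, with eight of ten from +5.1 kcal/mol to +6.7 kcal/mol: this step lies inside that span. Add the class's median to a barrier at B3LYP-D3(BJ)/def2-SVP: in eight of ten or more of these steps the sum lay within 0.9 kcal/mol of the barrier at ωB97M-V/def2-TZVP; on a next step of the class allow for as much. Held against this step: the sum, 21.1 kcal/mol, lies 0.1 kcal/mol from the barrier at ωB97M-V/def2-TZVP, 21.2 kcal/mol: inside the allowance.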